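Which bonds have to be made and which lost in `O=C1CC[N+:1](=[CH2:5])[N-:4]1.Clc1cccc([C:7]#[CH:6])c1>>O=C1CC[N:1]2[CH2:5][CH:6]=[C:7](c3cccc(Cl)c3)[N:4]12`? Two new bonds form, C5-C6 and N4-C7. C5-N1, drawn double, drops to a single bond, and C6-C7, drawn triple, stands as a double bond in the product. As drawn, from left to right, this step is a 1,3-dipolar cycloaddition of an azomethine imine to an alkyne. The drawing gives the rest of what can be known without a calculation. N1 carries the formal positive charge and N4 the formal negative one, C5 is a methylene end, C7 bears the chlorophenyl group and C6 bears hydrogen. The product has two five-membered rings that share the nitrogen-nitrogen bond.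

What has to be known next is how high the barrier stands, and a sceptic at once asks who is reporting it. The saddle point and the minima on both sides were optimised at B3LYP-D3(BJ)/def2-SVP, and every other level here is a single point on those geometries. Unless the sentence names something else, read every energy as electronic energy at B3LYP-D3(BJ)/def2-SVP in the gas phase and every barrier as measured from the separated molecules. For the climb to the saddle point, the calculation arrives at a barrier that comes to 3.0 kcal/mol above the separated molecules, in electronic energy at B3LYP-D3(BJ)/def2-SVP in the gas phase. The whole step comes out with a reaction energy that comes to -60.2 kcal/mol between the separate, relaxed molecules of the two sides, in electronic energy at B3LYP-D3(BJ)/def2-SVP in the gas phase.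

Is that the barrier of this step, or the barrier at one level? How far does it differ from level to level, and how far does the reaction energy? Take B3LYP/6-31G(d) to begin with. On the same geometries it returns a barrier that comes to 10.9 kcal/mol above the separated molecules, in electronic energy at B3LYP/6-31G(d)//B3LYP-D3(BJ)/def2-SVP in the gas phase. For the whole step it has a reaction energy that comes to -51.5 kcal/mol between the separate, relaxed molecules of the two sides, in electronic energy at B3LYP/6-31G(d)//B3LYP-D3(BJ)/def2-SVP in the gas phase. Set against B3LYP-D3(BJ)/def2-SVP, B3LYP/6-31G(d)//B3LYP-D3(BJ)/def2-SVP raises the barrier, counted from the separated molecules, by 7.9 kcal/mol; both barriers are in electronic energy in the gas phase.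

What, then, does M06-2X/def2-TZVP report for the same saddle point? Its answer is a barrier that comes to 9.9 kcal/mol above the separated molecules, in electronic energy at M06-2X/def2-TZVP//B3LYP-D3(BJ)/def2-SVP in the gas phase. The whole step stands at a reaction energy that comes to -54.5 kcal/mol between the separate, relaxed molecules of the two sides, in electronic energy at M06-2X/def2-TZVP//B3LYP-D3(BJ)/def2-SVP in the gas phase. Set against B3LYP-D3(BJ)/def2-SVP, M06-2X/def2-TZVP//B3LYP-D3(BJ)/def2-SVP raises the barrier, counted from the separated molecules, by 6.9 kcal/mol; both barriers are in electronic energy in the gas phase.

One level remains to be asked, ωB97X-D/6-311+G(d,p). The saddle point there carries a barrier that comes to 8.3 kcal/mol above the separated molecules, in electronic energy at ωB97X-D/6-311+G(d,p)//B3LYP-D3(BJ)/def2-SVP in the gas phase. For the whole step, on the same geometries, it returns a reaction energy that comes to -59.0 kcal/mol between the separate, relaxed molecules of the two sides, in electronic energy at ωB97X-D/6-311+G(d,p)//B3LYP-D3(BJ)/def2-SVP in the gas phase. Set against B3LYP-D3(BJ)/def2-SVP, ωB97X-D/6-311+G(d,p)//B3LYP-D3(BJ)/def2-SVP raises the barrier, counted from the separated molecules, by 5.3 kcal/mol; both barriers are in electronic energy in the gas phase.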